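The pentafluorophenyl member is drawn as `C[C@@H:2]1[CH2:6][C:9](c2c(F)c(F)c(F)c(F)c2F)=[N:5]1>>C/[CH:2]=[N:5]/[C:9](c1c(F)c(F)c(F)c(F)c1F)=[CH2:6]`, and the trifluoroacetyl member as `C[C@@H:2]1[CH2:6][C:9](C(=O)C(F)(F)F)=[N:5]1>>C/[CH:2]=[N:5]/[C:9](C(=O)C(F)(F)F)=[CH2:6]`. Taken from left to right as drawn, the one reaction is a four-electron ring opening of a 1-azetine and so is the other.

Both left-hand sides hold the same four-membered ring of one nitrogen and three carbons, with a methyl group on its one stereocentre. The ring atoms are C2, C6, C9 and N5: C2 bears the methyl group, C6 is the methylene, C9 is doubly bonded to N5, and N5 is singly bonded to C2. On each right-hand side stands an open chain, with C2, N5, C9 and C6 in a row and C6 as its methylene end. The bond C6-C2 breaks, and with it the ring is gone; no new connection between atoms appears. N5-C2 rises to a double bond, C6-C9 rises to a double bond, and C9-N5 drops to a single bond. The stereocentre at C2 has no counterpart on the right-hand side, where C2 is a doubly bonded carbon with one hydrogen. The one group changed is the substituent on C9: the pentafluorophenyl member has a pentafluorophenyl ring there, joined through one ring carbon, and the trifluoroacetyl member a trifluoroacetyl group, joined through its carbonyl carbon. On both sides of each reaction that group sits directly on C9, itself one of the atoms whose bonds change.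

One definition serves both members: right-hand side less left-hand side, taken between the reactant and the product, each at its lowest located minimum; reactants and products keep their gas-phase structures, and the solvent model is applied to these in a single-point calculation; only the medium changes; the reaction energies stay electronic and at B3LYP-D3(BJ)/def2-SVP; which member has the lower, that is the more negative, reaction energy is said only for differences above 1.0 kcal/mol. The pentafluorophenyl member has a reaction energy of -5.0 kcal/mol in the gas phase, the trifluoroacetyl member one of -9.7 kcal/mol; the difference comes to 4.7 kcal/mol, and the lower value belongs to the trifluoroacetyl member. In a conductor-like polarizable continuum model of toluene the pentafluorophenyl member shows a reaction energy of -4.6 kcal/mol, the trifluoroacetyl member one of -9.6 kcal/mol: the trifluoroacetyl member is lower in reaction energy by 5.0 kcal/mol. On paper, the trifluoroacetyl member's reaction forwards and the pentafluorophenyl member's backwards add up to an exchange, whose energy is the trifluoroacetyl member's reaction energy less the pentafluorophenyl member's. Putting the conductor-like model of toluene in place of the gas phase shifts the pentafluorophenyl member's reaction energy by +0.4 kcal/mol and the trifluoroacetyl member's by +0.1 kcal/mol; that takes the difference from -4.7 kcal/mol to -5.0 kcal/mol: a change of 0.3 kcal/mol. For this class the count runs over 313 pairs, which draw on 264 reactions: the median shift of a reaction energy is 0.5 kcal/mol in size, the median change of a difference 0.2 kcal/mol; eight in ten differences change by 0.5 kcal/mol or less; for the 232 pairs that can be ranked in the gas phase, the ranking in the conductor-like model of toluene is the same in 225, reversed in none and too close to call in 7; this pair is part of that count. If the pair is a new one of this class, take the difference as it stands in the gas phase and use that value in the conductor-like model of toluene: eight pairs out of ten stay within 0.5 kcal/mol; of the 232 ranked pairs the ranking survives in 225; for a single reaction energy the median shift is 0.5 kcal/mol, two times the difference's 0.2 kcal/mol or more; agreement between the two settings is counted; the accuracy of the continuum model is a separate matter. This pair: a change of 0.3 kcal/mol in the difference, within the 0.5 kcal/mol that covers eight pairs in ten; and the trifluoroacetyl member keeps the lower reaction energy from the gas phase to the conductor-like model of toluene.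

How often such an estimate holds was counted on some computed cases of the class; for further cases it may hold less often.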